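`[CH2:3]=[O+:1][O-:6].CC(=O)O[CH:2]=[C:9](C)C`

In this case an acetoxy group sits on C2 of the alkene, two methyl groups sit on its other carbon, C9, and the dipole's carbon, C3, is a methylene end carrying two hydrogens. The step as drawn is `[CH2:3]=[O+:1][O-:6].CC(=O)O[CH:2]=[C:9](C)C>>CC(=O)O[C@H:2]1[O:6][O:1][CH2:3][C:9]1(C)C`. As drawn, from left to right, this step is a 1,3-dipolar cycloaddition of a carbonyl oxide to an alkene. The dipole is a chain of three heavy atoms, C3, O1 and O6, with a formal positive charge on the middle atom O1 and a formal negative charge on the terminal atom O6; C3 is joined to O1 by a double bond. The alkene holds its acetoxy group through the singly bonded oxygen of the ester, and its double bond joins C2 to C9. On the product side stands one neutral molecule, `CC(=O)O[C@H:2]1[O:6][O:1][CH2:3][C:9]1(C)C`, built on a five-membered ring of three carbons and two adjacent oxygens. Two bonds form: C3-C9 joins the methylene end of the dipole to the alkene carbon with the two methyl groups, and O6-C2 joins the terminal oxygen to the carbon with the acetoxy group. C3-O1 drops to a single bond, and C9-C2 drops to a single bond. The formal charges on O1 and O6 are gone on the product side. C2 is a stereocentre in the product, drawn with one configuration. Both reaction energies are taken between the separate, relaxed molecules of the two sides, the reactant side's energy being taken off the product side's; the geometries, the harmonic frequencies and the energies all come from one level, B3LYP-D3(BJ)/def2-SVP in the gas phase; in this class two molecules become one; free energies are for ideal gases at 298.15 K, each species at 1 atm. This step's reaction energy: -69.6 kcal/mol in electronic energy, -51.3 kcal/mol in free energy; the correction is +18.3 kcal/mol. +14.8 kcal/mol is the entropy term by itself: two freely moving molecules have become one, which trades translation and rotation for vibration; zero-point energy and thermal enthalpy make up the other +3.5 kcal/mol of the correction. Whatever the class, over 22,021 computed steps in which two molecules become one, the largest with 28 non-hydrogen atoms, the correction has a median of +18.1 kcal/mol, and four in five lie between +16.1 kcal/mol and +19.7 kcal/mol; for a step whose class is not counted, that gives: electronic reaction energy plus 18.1 kcal/mol, margin 2.0 kcal/mol. That margin comes from the classes counted, most of them cycloadditions, and does not hold for every class: many steps that join two molecules add only about 15 kcal/mol. For the 241 steps counted in this class alone the correction has a median of +17.9 kcal/mol and spans +17.2 kcal/mol to +18.6 kcal/mol in four cases of five; this step's own correction lies inside that range. The class's rule gives a further step's reaction energy in free energy as its electronic reaction energy plus 17.9 kcal/mol, give or take 0.7 kcal/mol (how far that range reaches from its median); the two margins come from how far the corrections scatter; the error of the level itself is in neither. Worked on this step, the rule by the count of molecules gives -51.5 kcal/mol; computed: -51.3 kcal/mol; 0.2 kcal/mol apart, inside the count's margin of 2.0 kcal/mol. With the class known, -69.6 kcal/mol plus 17.9 kcal/mol comes to -51.7 kcal/mol, which leaves 0.4 kcal/mol to the computed -51.3 kcal/mol, inside the class's margin of 0.7 kcal/mol; the nearer estimate is the coarser one.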